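`Br[C:5]#[CH:3].Br[B:9](Br)[Br:2]>>Br/[C:5](=[CH:3]/[Br:2])[B:9](Br)Br`

`CC(C)(C)[C:5]#[CH:3].Br[B:9](Br)[Br:2]>>CC(C)(C)/[C:5](=[CH:3]/[Br:2])[B:9](Br)Br`

Taken from left to right as drawn, the one reaction is a haloboration of an alkyne, boron and the halogen adding to one side over four centres and so is the other.

The two members differ in one group, the substituent on C5: a bromine atom in the bromo member and a tert-butyl group in the tert-butyl member. On the left-hand side of each reaction stand two separate molecules. One is a terminal alkyne, with C5 triply bonded to C3 and a hydrogen atom on C3. The other, in both members, is boron tribromide, whose boron atom B9 holds three bromine atoms, among them the one labelled Br2. On the right-hand side stands one molecule, an alkene. The bond changes are common to both reactions. The right-hand side has two bonds that the left-hand side lacks: C5-B9 and C3-Br2. The bond B9-Br2 is gone. C5-C3, a triple bond on the left-hand side, is a double bond on the right-hand side. The boron atom, now bearing two bromine atoms, is attached to C5, and Br2 is attached to C3, beside the hydrogen atom. The varied group stands directly on C5 on both sides of each reaction: on a carbon atom whose bonds change, and next to C3, the other carbon atom concerned.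

The reaction energies compared come from the single level B3LYP-D3(BJ)/def2-SVP, for the gas phase; lower means further towards the negative; at 1.0 kcal/mol or less apart, two reaction energies are too close to call; structures are not part of the comparison: reactants and products are those of B3LYP-D3(BJ)/def2-SVP, and so are the harmonic frequencies; right-hand side less left-hand side, taken between the separate, relaxed molecules of the two sides: that is either member's reaction energy; free energy is meant at 298.15 K, with each molecule as an ideal gas at 1 atm; both reactions join two molecules into one; the entropy lost with the free motion of two molecules enters only the free energy, with a plus sign.

Taken in electronic energy, the reaction energy is -30.5 kcal/mol in the bromo member's case and -22.2 kcal/mol in the tert-butyl member's; the two differ by 8.3 kcal/mol, with the bromo member the lower.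

In free energy the bromo member shows a reaction energy of -19.4 kcal/mol, the tert-butyl member one of -8.8 kcal/mol; the bromo member's reaction energy is the lower of the two, by 10.6 kcal/mol.

Run the tert-butyl member's reaction forwards and the bromo member's backwards, on paper: the energy of that exchange is the tert-butyl member's reaction energy less the bromo member's.

The step from electronic energy to free energy changes the reaction energy of the bromo member by +11.1 kcal/mol and that of the tert-butyl member by +13.4 kcal/mol: the difference goes from +8.3 kcal/mol to +10.6 kcal/mol, a change of 2.3 kcal/mol.

The count for this class covers 33 pairs built from 38 reactions: one reaction energy shifts by 13.7 kcal/mol and a pair's difference by 0.3 kcal/mol (median sizes); in eight pairs out of ten the difference changes by 0.9 kcal/mol at most; for the 23 pairs that can be ranked in electronic energy, the ranking in free energy is the same in 22, reversed in none and too close to call in 1; this pair was itself counted.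

On a further pair from this class, estimate the difference in free energy by the one in electronic energy; eight times out of ten the two lie within 0.9 kcal/mol; in 22 of the 23 ranked pairs the lower member stays the same; for a single reaction energy the median shift is 13.7 kcal/mol, two times the difference's 0.3 kcal/mol or more; agreement between the two settings is counted; the accuracy of the harmonic treatment is a separate matter.

In this pair the difference changes by 2.3 kcal/mol, outside the rule's 0.9 kcal/mol; and the bromo member keeps the lower reaction energy from electronic energy to free energy.

How often such an estimate holds was counted on some computed cases of the class; for further cases it may hold less often.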